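Consider the rearrangement `[H]/N=[CH:2]/[CH:8](C)/[C:1](N)=[CH:9]\C>>[H]/N=[CH:2]/[CH:9](C)/[C:1](N)=[CH:8]/C`, in which one molecule gives one molecule. How high is the barrier, and what kind of transition state does the step have, measured by how much of their change the forming and breaking bonds show there? Unless something else is named, an energy here is an electronic energy at B3LYP-D3/TZVP in the gas phase, and a barrier is counted from the reactant as the data set optimised it on its own. The saddle point and the energies, at B3LYP-D3/TZVP, come from the RGD1 data set, which assigned the saddle point to this reaction with a trained classifier and reports no path followed from it at a DFT level; ours, on the data set's geometries, are the bond orders and charges, at B3LYP-D3(BJ)/def2-SVP.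

Read the two drawings side by side. In the reactant, C2 is the carbon of the imine group and it hangs on C8, a carbon that also carries a methyl group and a hydrogen. C8 is joined to C1, the carbon that bears the amino group, and C1 is doubly bonded to C9, which carries a methyl group and a hydrogen as well. In the product the imine carbon sits on C9, and the double bond lies between C1 and C8. So C2-C9 forms and C8-C2 breaks, while the three-carbon unit C8, C1, C9 swaps its single and double bond. The imine group changes ends of that unit, and the four atoms C2, C8, C1 and C9 make up the ring of the transition state.

What does C2 look like at the saddle point, held between two carbons? The calculation gives lengths of 1.80 Å for C2-C9 and 1.82 Å for C8-C2 at the transition state. How much bonding is there in each contact? Here by bond order is meant the Wiberg bond order in the IAO basis, by charge the IAO charge, at B3LYP-D3(BJ)/def2-SVP on the data set's geometries. The calculation gives a C2-C9 bond order of 0.62 at the transition state and a C8-C2 bond order of 0.59.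

And the backbone of the three-carbon unit, drawn with one single and one double bond on either side of the arrow? At the saddle point the calculation finds a C8-C1 bond order of 1.15 and a C1-C9 bond order of 1.08.

Where does that place the transition state between the two sides? On the share of change: on average the two forming and breaking bonds stand at 51% of their change in bond order. The calculation's verdict is that this is a central transition state.

Now the energies. What does it cost to hold a carbon group between two carbons in a four-membered ring? The calculation gives a barrier in electronic energy at B3LYP-D3/TZVP in the gas phase (above the reactant as the data set optimised it on its own) that comes to 70.9 kcal/mol.

Reactant and product have the same groups on the same kinds of carbon and differ in the geometry drawn at the double bond. What separates them in energy? The calculation gives a reaction energy in electronic energy at B3LYP-D3/TZVP in the gas phase (between the molecules of the two sides, each as the data set optimised it on its own) that comes to -2.3 kcal/mol. For the way back it gives a reverse barrier in electronic energy at B3LYP-D3/TZVP in the gas phase (above the product as the data set optimised it on its own) that comes to 73.3 kcal/mol.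

The answer: a barrier of 70.9 kcal/mol in electronic energy at B3LYP-D3/TZVP in the gas phase (above the reactant as the data set optimised it on its own); a central transition state.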